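What happens to the bonds in this step, and what correction does its barrier take?

Start with the drawing: in `C[C:1](=O)[C:2](N)(N)[C:9](O)=[O:5]>>C[C:1](=O)[O:5][C:9](O)=[C:2](N)N`, C2 carries two amino groups, an acetyl group through C1 and a carboxyl group through C9. A class here gathers steps in which the same bonds change; in this step a carbon-oxygen bond forms, a carbon-carbon bond breaks, a carbon-carbon single bond becomes a double bond and a carbon-oxygen double bond becomes a single bond; its fellow members are steps that start from one molecule, from two public data sets, recomputed here. In the steps of one class the same bonds change and the same ones share an atom; the members have at most 10 non-hydrogen atoms.

The reactant is an open chain built round C2, which has four bonds to non-hydrogen atoms and none to hydrogen. C1 is the acetyl carbon: it holds a methyl group and a doubly bonded oxygen of its own, and its remaining bond goes to C2. C9 is the acid carbon: it holds a hydroxyl group and O5, the doubly bonded oxygen of the carboxyl group. C1-O5 forms and C2-C1 breaks in the same step. C2-C9 rises to a double bond and C9-O5 drops to a single bond. At the saddle point the reacting atoms C1, C2, C9 and O5 form a ring of four atoms. The product is again an open chain, with the acetyl group on O5; C2 now bears its two amino groups and the double bond to C9, and C9 bears the hydroxyl group, O5 and that double bond.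

Both barriers count from the minimum at the reactant end of the path, at B3LYP-D3(BJ)/def2-SVP in the gas phase, with geometries and harmonic frequencies of that level; in this class one molecule passes through the saddle point. The energy that vibrations keep at absolute zero, the zero-point energy, differs between starting point and saddle point: that difference is added to the electronic barrier. This step's barrier: 62.4 kcal/mol in electronic energy, 60.4 kcal/mol with zero-point energy; the correction is -2.0 kcal/mol. 244 steps of the class are counted: their median correction is -2.4 kcal/mol, and four of five run from -3.3 kcal/mol to -1.3 kcal/mol; this step's correction lies inside that range. A margin of 1.1 kcal/mol around the electronic barrier less 2.4 kcal/mol took in at least four in five of these steps: keep it for a further step. Here: 62.4 kcal/mol less 2.4 kcal/mol leaves 60.0 kcal/mol, against 60.4 kcal/mol computed: 0.4 kcal/mol apart, inside the margin.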